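The ring of atoms in which the bonds change has five members at the transition state, and those atoms can be read from the reaction as drawn: `N#CC[C:8](CC#N)=[S+:1][O-:9].C[C:7]#[C:3]c1ncco1>>C[C:7]1=[C:3](c2ncco2)[C:8](CC#N)(CC#N)[S:1][O:9]1`. Three of the five come from the sulfine: C8, S1 and O9, a chain in which C8 is doubly bonded to S1 and S1 is singly bonded to O9. The sulfur is drawn with a formal positive charge and the oxygen with a formal negative one. C8 also carries two cyanomethyl groups, so it has no hydrogen of its own. The other two atoms come from the alkyne: C3 and C7, joined by a triple bond. C7 carries a methyl group, and C3 carries an oxazole ring through the ring carbon that stands between its nitrogen and its oxygen. The two ends of the alkyne bear different groups, so the pairing of the ends has to be read from the labels. The carbon end of the chain, C8, attaches to C3, the alkyne carbon with the oxazole ring, and the oxygen end, O9, attaches to C7, the carbon with the methyl group. Two bonds form, C8-C3 and O9-C7. C8-S1 drops to a single bond, and C3-C7 drops to a double bond. S1-O9 is drawn as a single bond on both sides of the arrow. In the product the ring runs from C7 through C3, C8, S1 and O9 back to C7, with its double bond between C3 and C7. C8 now holds four single bonds, to S1, to C3 and to the two cyanomethyl groups, S1 holds two single bonds, and the drawing carries no formal charge. How high is the barrier to this ring closure, and how far does the figure differ from one setting to another?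

Energies are electronic, at B3LYP-D3(BJ)/def2-SVP; the barrier is counted from the complex of the two partners; each number in a solvent rests on single points at the gas-phase geometries and is set against the gas phase; 0.5 kcal/mol or less counts as about the same. For this ring closure the calculation finds a barrier of 20.8 kcal/mol in the gas phase. With the conductor-like model, acetonitrile raises the barrier by 1.1 kcal/mol; toluene raises it by 0.6 kcal/mol. With SMD, acetonitrile raises the barrier by 1.2 kcal/mol; toluene raises it by 0.8 kcal/mol. For each solvent the two continuum models, the conductor-like one and SMD, give barriers within 0.5 kcal/mol of each other. The charges are IAO charges. The labelled atoms are C8, S1 and O9 of the sulfine and C3 and C7 of the alkyne; at them C8-C3 and O9-C7 form, C8-S1 drops to a single bond, C3-C7 drops to a double bond, and S1-O9 is drawn single on both sides. At the transition state the labelled atoms bear 0.22 e less charge, signs aside, than at the reactant end of the path. Of every 100 steps computed alike whose labelled atoms bear over 0.10 e less charge, signs aside, at the transition state, acetonitrile in the conductor-like model lowers the barrier in 31, leaves it about the same in 36 and raises it in 33: this step is one of the 33 with the higher barrier; in SMD acetonitrile raises this step's barrier.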